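Start with the bonds: which one has to be made, and which ones have to change, in `C[Si](C)(C)C/[N:1]=[C:3](\C)[N-:9][N+:6]#[C:2]C>>C[Si](C)(C)C[n:1]1[c:2](C)[n:6][n:9][c:3]1C`? Read the labels along the chain on the left. N1 carries the trimethylsilylmethyl group and is drawn double to C3. C3 carries a methyl group and is joined to N9, which bears the formal negative charge. N9 is joined to N6, which bears the formal positive charge, and N6 is drawn triple to C2, the carbon with the other methyl group. Now look at the right-hand side. The one bond that forms is C2-N1, and it joins the two ends of that chain. Nothing is drawn as broken. What else changes? C3-N1 drops to a single bond, and N9-C3 rises to a double bond. C2-N6 is drawn triple on the left and stands as a ring bond on the right. The drawing of the product carries no formal charges, and its ring has five members.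

As drawn, from left to right, this step is a ring closure of an N-imidoyl nitrile imine to a 4H-1,2,4-triazole.

What do you want to know about this step? How high is the saddle point on the way? Does that height stay put when you change the level of theory on the same geometries? And where does the step end up?

One convention comes ahead of any energy: what follows is electronic energy at ωB97M-V/def2-TZVP on geometries from B3LYP-D3(BJ)/def2-SVP in the gas phase wherever nothing else is named, with each barrier counted from the minimum at the reactant end of the path. How high, then? The calculation gives a 3.2 kcal/mol barrier in electronic energy above the minimum at the reactant end of the path at ωB97M-V/def2-TZVP//B3LYP-D3(BJ)/def2-SVP in the gas phase.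

Now keep the geometries and change the method. The barrier in electronic energy above the minimum at the reactant end of the path in the gas phase, always with the saddle point and the minima on both sides as optimised at B3LYP-D3(BJ)/def2-SVP, comes to 4.6 kcal/mol at B3LYP-D3(BJ)/def2-SVP, 5.4 kcal/mol at B3LYP/6-31G(d), 4.3 kcal/mol at B3LYP-D3(BJ)/def2-TZVP, 3.7 kcal/mol at ωB97X-D/6-311+G(d,p) and 3.2 kcal/mol at ωB97M-V/def2-TZVP.

How does each of these stand against the level that produced the geometries? Take the first case: going from B3LYP-D3(BJ)/def2-SVP to B3LYP/6-31G(d)//B3LYP-D3(BJ)/def2-SVP, in electronic energy in the gas phase, moves the barrier, counted from the minimum at the reactant end of the path, by 0.8 kcal/mol, which counts as about the same. Take the second: going from B3LYP-D3(BJ)/def2-SVP to B3LYP-D3(BJ)/def2-TZVP//B3LYP-D3(BJ)/def2-SVP, in electronic energy in the gas phase, moves the barrier, counted from the minimum at the reactant end of the path, by 0.3 kcal/mol, which counts as about the same. And the third: going from B3LYP-D3(BJ)/def2-SVP to ωB97X-D/6-311+G(d,p)//B3LYP-D3(BJ)/def2-SVP, in electronic energy in the gas phase, moves the barrier, counted from the minimum at the reactant end of the path, by 0.9 kcal/mol, which counts as about the same.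

Where does the step lead? This step has a reaction energy in electronic energy between the minima at the two ends of the path at B3LYP-D3(BJ)/def2-SVP in the gas phase that comes to -56.6 kcal/mol. The step also has a reaction energy in electronic energy between the minima at the two ends of the path at ωB97M-V/def2-TZVP//B3LYP-D3(BJ)/def2-SVP in the gas phase that comes to -63.7 kcal/mol.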